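Student: In `Oc1cc[nH]n1`, how does a hydrogen move from one ring carbon to the next, and how high is the hill it has to cross?

Start with what the drawing shows. The reactant, with labels `Oc1n[nH:2][cH:1][cH:7]1`, is a five-membered ring of three carbons and two nitrogens. C7 carries the hydrogen H7 and sits between C1 and the carbon that bears the hydroxyl group. C1 carries one hydrogen of its own and is bonded to N2, the nitrogen that has a hydrogen. In the product, `OC1=[C+:7][CH2:1][NH:2][N-]1`, the former H7 stands on C1. C1 then holds two hydrogens, C7 is drawn with a positive formal charge, and the nitrogen next to N2 is drawn with a negative one. Two bonds to hydrogen are involved: C7-H7 breaks and C1-H7 forms. H7, C7 and C1 make up a ring of three atoms at the transition state.

What would one expect from these drawings alone? A forecaster who saw only the structures reasoned that the flat, neutral, delocalised ring would give up its stabilisation on the way to a charge-separated product. It reasoned that the step should therefore cost a great deal of energy, and that the transition state should look like the product, with H7 mainly attached to C1. The forecaster held that the hydrogen could leave one carbon only while attaching to the other, so that neither bond change would precede the other and the path would run through a single bridged arrangement. The forecaster expected a very high barrier, since the loss of delocalisation, the separation of charge and the tight three-centre transfer would all have to be paid for.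

Now walk along the path. Two conventions are needed: the level is B3LYP-D3(BJ)/def2-SVP in the gas phase and the energies are given in electronic energy, unless something else is named; a barrier is counted from the minimum at the reactant end of the path; and bond orders are Wiberg bond orders in the IAO basis.

Look at where H7 stands between its two carbons near the reactant end of the walk. 20% into the stretch of the path in which the bonds change, the electronic energy at B3LYP-D3(BJ)/def2-SVP in the gas phase stands at 61.6 kcal/mol above the minimum at the reactant end of the path; C1-H7 is 1.55 Å long (bond order 0.13), C7-H7 is 1.18 Å long (0.78).

Next, watch the same two distances and bond orders at the top of the hill. 69% into that stretch the energy stands at 83.3 kcal/mol; C1-H7 is 1.17 Å long (bond order 0.69), C7-H7 is 1.61 Å long (0.21). As for the location of the summit, the transition state lies at 69% of the stretch of the path in which the bonds change. On the position: the blind forecast that the transition state would be late holds: judged by how far the bond changes have come, the transition state is late.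

How do the two bonds share the work? C7-H7 reaches half of its change at 44% of the stretch of the path in which the bonds change, and C1-H7 reaches half of its change at 48% of that stretch. At the summit itself, at the transition state, C7-H7 and C1-H7 are about equally far along. On the sequence: the blind forecast that the two bonds would change together along the path is left without a verdict here. On the shape of the path: the forecast that the path would run in one stage holds: along the path the bonds change in one stage.

That leaves your question about the height. The calculation gives a barrier of 83.3 kcal/mol in electronic energy above the minimum at the reactant end of the path at B3LYP-D3(BJ)/def2-SVP in the gas phase. With the second functional on the same geometries it gives a barrier of 81.0 kcal/mol in electronic energy above the minimum at the reactant end of the path at ωB97M-V/def2-TZVP//B3LYP-D3(BJ)/def2-SVP in the gas phase. On the height: the blind forecast of 75.0 kcal/mol for the barrier in electronic energy above the minimum at the reactant end of the path at B3LYP-D3(BJ)/def2-SVP in the gas phase came out 8.3 kcal/mol too low.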